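On the board we have `CC(=O)[C:1](/[CH:3]=[N:9]/C)=[N+:8]=[N-:7]>>CC(=O)[c:1]1[cH:3][n:9](C)[n:7][n:8]1`.

The forecaster thought of the lone pair on the imine nitrogen N9 before anything else. It reasoned that this lone pair would attack the terminal nitrogen N7 of the diazo group and that the ring would close there.

Let us read the drawing with that thought in mind. C1 carries the acetyl group and the diazo unit, with N8 attached to C1 and N7 at its end. C1 is also bonded to C3, and C3 is double-bonded to N9, which bears a methyl group. The drawn product has a five-membered ring of two carbons and three nitrogens, and the acetyl group stays on that ring. The one new bond in the drawing is N9-N7, and no atom leaves.

As drawn, from left to right, this step is a ring closure of an alpha-diazoimine to a 1,2,3-triazole.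

Back to the reasoning from the structures. The forecaster pictured the lone pair on N9 already pointing toward the diazo group. It judged that only a rotation about the C1-C3 bond would be needed and that this rotation would cost little. The forecaster argued that the acetyl group on C1 would stabilise the open diazo form and should raise the barrier somewhat. It also thought that the same group would stay conjugated with the forming ring. The forecaster concluded that this conjugation would keep the barrier from being lower.

The forecaster reasoned that the product would become an aromatic ring and that the step would be strongly exothermic. From this the forecaster inferred a transition state that comes early. One would then expect the N9-N7 distance to stay long compared with the bond in the finished ring.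

We have three questions for the calculation. How high is the barrier, how long is N9-N7 at the saddle point, and where along the path does the saddle point stand?

Now we let the calculation speak, and we take the energies to begin with. The level is ωB97M-V/def2-TZVP//B3LYP-D3(BJ)/def2-SVP in the gas phase and the energies are given in enthalpy, unless something else is named; a barrier is counted from the reactant at its lowest located minimum. We look at the two ends of the path. Between them we have a reaction energy of -22.5 kcal/mol in enthalpy between the separate, relaxed molecules of the two sides at ωB97M-V/def2-TZVP//B3LYP-D3(BJ)/def2-SVP in the gas phase.

How high is the climb? Keeping the structures of the saddle point and of the minima on both sides as B3LYP-D3(BJ)/def2-SVP gave them, the barrier in enthalpy above the reactant at its lowest located minimum in the gas phase is 5.8 kcal/mol at B3LYP-D3(BJ)/def2-SVP, 5.8 kcal/mol at B3LYP/6-31G(d), 5.5 kcal/mol at B3LYP-D3(BJ)/6-31G(d), 8.3 kcal/mol at ωB97X-D/def2-TZVP and 7.9 kcal/mol at ωB97M-V/def2-TZVP. The blind forecast of 15.0 kcal/mol for the barrier in enthalpy above the reactant at its lowest located minimum at ωB97M-V/def2-TZVP//B3LYP-D3(BJ)/def2-SVP in the gas phase came out 7.1 kcal/mol too high.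

Does a continuum around the molecule move this climb? We write up two cases on the board. Going from the gas phase to the SMD (solvation model based on density) continuum model of acetonitrile at B3LYP-D3(BJ)/def2-SVP, in electronic energy, moves the barrier, counted from the reactant at its lowest located minimum, by 0.1 kcal/mol, which counts as about the same. Going from the gas phase to the SMD (solvation model based on density) continuum model of toluene at B3LYP-D3(BJ)/def2-SVP, in electronic energy, moves the barrier, counted from the reactant at its lowest located minimum, by 0.4 kcal/mol, which counts as about the same.

Now we look at the geometry of the saddle point. The optimised structure has a single imaginary frequency of 168i cm-1, and the path runs in one stage. The ring in the product has N9-N7 measuring 1.36 Å at the product end of the path. At the transition state the same two atoms have N9-N7 measuring 2.30 Å at the transition state. The forecast of 2.05 Å for N9-N7 came out 0.25 Å too short.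

How far have the electrons moved at that point? The bond orders are of Wiberg's kind, in the IAO basis and the charges are IAO charges, at B3LYP-D3(BJ)/def2-SVP. We write the charges side by side, atom by atom. N9 has a charge of -0.29 e on N9 at the reactant end of the path next to a charge of -0.24 e on N9 at the transition state. N7 has a charge of -0.05 e on N7 at the reactant end of the path next to a charge of -0.02 e on N7 at the transition state.

Now the bonds of the ring at the saddle point. The new bond has an N9-N7 bond order of 0.29, and N9-N7 has covered 21% of the way to its product bond order. For the three ring bonds that change their order we read a C3-C1 bond order of 1.12, an N9-C3 bond order of 1.80 and an N8-N7 bond order of 2.25.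

For the position of the transition state along the path, the blind forecast that the transition state would be early holds: the transition state is early.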